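Question: how high is the barrier of this step, and in which kind of energy and from which zero is it counted?

In `COC(=O)[CH2:3][C:6]1([Se@@:7](C)=[O:5])CCCC1>>COC(=O)[CH:3]=[C:6]1CCCC1.C[Se:7][OH:5]`, C3 carries the ester group and H3 and is bonded to C6. C6 is a ring carbon that also carries Se7, and Se7 carries a methyl group and O5. The ring has five carbon atoms. As drawn, H3-O5 forms, H3-C3 and C6-Se7 break, and C3-C6 rises to a double bond.

The step drawn here, read from left to right, is a selenoxide syn elimination.

The forecaster reasoned that H3 should leave readily because C3 bears the ester group. The forecaster thought that conjugation with the carbonyl should stabilise negative character developing at C3. It also thought that C6-Se7 should be a weak bond on a fully substituted ring carbon. The forecaster concluded that these features should make the elimination easy. On the energy of the whole step, the forecaster reasoned that a strong oxygen-hydrogen bond and a conjugated double bond should outweigh the loss of a weak carbon-selenium bond and a carbon-hydrogen bond. It expected the loss of the selenium-oxygen double bond to moderate that gain.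

For the energies that come next, unless something else is named, barriers are counted from the reactant at its lowest located minimum and given in electronic energy, in the gas phase, at ωB97M-V/def2-TZVP//B3LYP-D3(BJ)/def2-SVP. The calculation places the saddle point at a barrier of 20.3 kcal/mol at ωB97M-V/def2-TZVP//B3LYP-D3(BJ)/def2-SVP in the gas phase, in electronic energy, above the reactant at its lowest located minimum. The blind forecast of 19.0 kcal/mol for the barrier in electronic energy above the reactant at its lowest located minimum at ωB97M-V/def2-TZVP//B3LYP-D3(BJ)/def2-SVP in the gas phase turned out 1.3 kcal/mol too low, which counts as a hit.

Zero-point energy is the first correction to this bare figure, and the step then stands at a barrier of 16.4 kcal/mol at ωB97M-V/def2-TZVP//B3LYP-D3(BJ)/def2-SVP in the gas phase, in electronic energy with zero-point energy, above the reactant at its lowest located minimum. The enthalpy of activation is the enthalpy difference between the transition state and the reactant: the electronic energy difference plus the zero-point and thermal terms and the pressure-volume term. Here the enthalpy entry is a barrier of 16.5 kcal/mol at ωB97M-V/def2-TZVP//B3LYP-D3(BJ)/def2-SVP in the gas phase, in enthalpy, above the reactant at its lowest located minimum. Free energy then gives a barrier of 16.0 kcal/mol at ωB97M-V/def2-TZVP//B3LYP-D3(BJ)/def2-SVP in the gas phase, in free energy (harmonic, 1 atm), above the reactant at its lowest located minimum. The other standard state carries a barrier of 16.0 kcal/mol at ωB97M-V/def2-TZVP//B3LYP-D3(BJ)/def2-SVP in the gas phase, in free energy (harmonic, 1 M), above the reactant at its lowest located minimum. Turning to the low modes, the step shows a barrier of 16.0 kcal/mol at ωB97M-V/def2-TZVP//B3LYP-D3(BJ)/def2-SVP in the gas phase, in free energy (low modes after Grimme, 1 atm), above the reactant at its lowest located minimum. Its companion entry is a barrier of 16.0 kcal/mol at ωB97M-V/def2-TZVP//B3LYP-D3(BJ)/def2-SVP in the gas phase, in free energy (low modes after Grimme, 1 M), above the reactant at its lowest located minimum.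

The count can also begin at another point, and that zero carries a barrier of 17.6 kcal/mol at ωB97M-V/def2-TZVP//B3LYP-D3(BJ)/def2-SVP in the gas phase, in electronic energy, above the minimum at the reactant end of the path.

The last question is where the step leads. The path has a -9.7 kcal/mol reaction energy at ωB97M-V/def2-TZVP//B3LYP-D3(BJ)/def2-SVP in the gas phase, in electronic energy, between the minima at the two ends of the path. The same path has a -13.1 kcal/mol reaction energy at B3LYP-D3(BJ)/def2-SVP in the gas phase, in electronic energy, between the minima at the two ends of the path. The step has a -1.3 kcal/mol reaction energy at ωB97M-V/def2-TZVP//B3LYP-D3(BJ)/def2-SVP in the gas phase, in electronic energy, between the separate, relaxed molecules of the two sides. The blind forecast of -10.0 kcal/mol for the reaction energy in electronic energy between the separate, relaxed molecules of the two sides at ωB97M-V/def2-TZVP//B3LYP-D3(BJ)/def2-SVP in the gas phase turned out 8.7 kcal/mol too low.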